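Which bonds have to be made and broken in the step `C[S:7]C(F)(F)F.C[C:6](=[O:4])[O:3][OH:8]>>C[S@@:7](C(F)(F)F)=[O:8].C[C:6]([OH:4])=[O:3]`, and what does its barrier say for a next step of the same class?

As drawn, from left to right, this step is an oxidation of a sulfide or thiophene at sulfur by a peracid.

S7-O8 and H8-O4 have to form, O8-H8 and O8-O3 have to break, and in the peracid O3-C6 rises to a double bond and C6-O4 drops to a single bond. The sulfide `C[S:7]C(F)(F)F` has S7 as its one reacting atom, a divalent sulfur joined to a methyl group and a trifluoromethyl group, whose carbon bears three fluorine atoms. Neither of these two groups has a bond on the list of changes. The peracid `C[C:6](=[O:4])[O:3][OH:8]` brings five reacting atoms in one chain, running O4, C6, O3, O8, H8. C6 carries a methyl group, is double-bonded to O4 and single-bonded to O3; O3 is linked to O8, and O8 carries H8. Neither molecule has a formal charge as drawn. New on the product side are the sulfoxide `C[S@:7](=[O:8])C(F)(F)F`, in which S7 bears O8 as a doubly bonded oxygen and is drawn with one configuration at sulfur, and acetic acid `C[C:6](=[O:3])[OH:4]`, in which C6 bears O3 as its doubly bonded oxygen and O4 is a hydroxyl oxygen carrying the former H8.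

Gas phase, electronic energies, barriers from the separated molecules; the geometries come from B3LYP-D3(BJ)/def2-SVP. This step's barrier is 25.9 kcal/mol at M06-2X/def2-TZVP and 23.1 kcal/mol at ωB97M-V/def2-TZVP: it moves by -2.8 kcal/mol. Over 68 steps of the class, computed alike, that change has a median of -3.1 kcal/mol; its middle eight tenths run from -3.6 kcal/mol to -2.9 kcal/mol: this step lies over the upper end of that span. Add the class's median to a barrier at M06-2X/def2-TZVP: in eight of ten or more of these steps the sum lay within 0.5 kcal/mol of the barrier at ωB97M-V/def2-TZVP; on a next step of the class allow for as much. This step's own sum, 22.8 kcal/mol, misses its barrier at ωB97M-V/def2-TZVP by 0.3 kcal/mol: within the allowance; that allowance is the span's longer side: a step can lie beyond the nearer end of the span and within the allowance; without the median added the miss is 2.8 kcal/mol; this step is one of the 68 steps counted.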